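I read the drawing. `N#CC(C#N)=C1N(C=C(S1)n1n[c:8](cc1N)[O-:6])c1ccccc1.C[CH2:5][Br:2]>>C1(n2c(c[c:8]([O:6][CH2:5]C)n2)N)=CN(c2ccccc2)C(=C(C#N)C#N)S1.[Br-:2]`. O6 carries the negative charge and sits on C8, a carbon of a five-membered ring with two adjacent nitrogens. That ring also bears an amino group. The two cyano groups and the phenyl group belong to the other part of the molecule, which holds no reacting atom. In the bromoethane, C5 is a methylene carbon bearing a methyl group and Br2. So O6-C5 forms and C5-Br2 breaks.

What happens here is a halide displacement at carbon by an aryloxide.

Now my questions. How high is the barrier of this step? Is there one number for it, or several? Which kind of energy do I quote, and from where do I count?

I fix the convention: barriers start from the separated molecules, as gas-phase electronic energy, unless said otherwise. OrbMol v2 (a neural network potential) provided both geometries and energies. For this step the calculation returns a barrier of 2.3 kcal/mol, in electronic energy, above the separated molecules. The path was followed from one initial conformer.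

That is my bare figure. I move on to free energy. The treatment of low modes after Grimme places the entropy of each vibration between that of a harmonic oscillator and that of a free rotor, closer to the rotor the softer the vibration, while zero-point energy and enthalpy stay harmonic. Free energy (1 atm, 298 K, low modes treated after Grimme) in place of electronic energy lifts the barrier measured from the isolated molecules by 13.3 kcal/mol. I write down a barrier of 15.6 kcal/mol, in free energy, above the separate molecules.

Now the zero. Two choices are open to me for two partners: the molecules apart, or the molecules lying in contact. I take the second and return to electronic energy. The same saddle point now carries a barrier of 15.6 kcal/mol, in electronic energy, above the partners' complex. From the two partners' complex the electronic barrier is 13.3 kcal/mol higher than from the separate molecules. In free energy I note a barrier of 15.6 kcal/mol, in free energy, above the complex of the two partners. The potential stands in for ωB97M-V/def2-TZVPD.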